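Read the groups off the drawing: `O=[C:1]1[CH:5]=[C:7](C(F)F)[C@@H:9]1Cl>>O=[C:1]=[CH:5]/[C:7](C(F)F)=[CH:9]\Cl`. On the left side, C1 carries the carbonyl oxygen, C5 carries one hydrogen, C7 carries the difluoromethyl group, and C9 carries a chlorine atom and one hydrogen.

As drawn, from left to right, this step is an electrocyclic ring opening of a cyclobutenone to a vinylketene.

The reactant, `O=C1C=C(C(F)F)[C@@H]1Cl`, is a four-membered ring of carbon atoms with a ketone carbonyl in the ring and one carbon-carbon double bond. The product, `O=C=C/C(=C\Cl)C(F)F`, has no ring: it is an open chain of four carbons with the ketene unit at one end and a chlorine-bearing alkene carbon at the other. Both sides hold the same atoms, and nothing enters or leaves.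

Now walk round the ring. C1 is bonded to C5 and to C9, and C7 is bonded to C5 and to C9. The chlorine on C9 stands right next to the carbonyl carbon C1, and the difluoromethyl group on C7 stands next to both C5 and C9. The double bond of the ring joins C5 and C7.

Then the bonds. C1-C9 breaks, and this is the one bond lost in the step, the one that joins the carbonyl carbon to the chlorine-bearing carbon. No new bond forms between atoms that were apart. The other three changes lie in bonds that are already there. C1-C5 rises to a double bond, and with the carbonyl oxygen still on C1, that carbon becomes the centre of the ketene unit. C7-C9 rises to a double bond, which makes C9 the far end of the chain. C5-C7 drops to a single bond, and it now links the ketene unit to the new alkene.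

C9 is a stereocentre in the reactant as drawn. In the product it is an alkene carbon that still holds its chlorine and its hydrogen, and the stereocentre is gone. The difluoromethyl group has no bond of its own among those that change: its carbon keeps its one hydrogen and two fluorines, and it stays on C7 from start to finish.

How far a bond has come means the share that it has made of its change in Wiberg bond order between the path's two ends; energies are electronic, at B3LYP-D3(BJ)/def2-SVP, in the gas phase, counted from the minimum at the reactant end of the path. The step has a barrier of 32.3 kcal/mol and a reaction energy of -8.9 kcal/mol. The saddle point in numbers: C1-C9 2.15 Å (bond order 0.40). At the saddle point the breaking bond has come 60% of its way; its class, 632 steps computed alike, has a median of 59%, with eight of ten from 56% to 63%: this step lies inside that span. Of these steps the half with a reaction energy of -1.5 kcal/mol or under has its saddle points at a median of 58%, the other half at 60%: in this class the bonds have come less far at the saddle points of the steps with the lower reaction energies; this step is of the half with the lower reaction energies. From class to class: of the 87 classes computed alike, the third whose median reaction energies are the most downhill (-107.9 kcal/mol to -31.5 kcal/mol) has its classes' saddle points at a median of 27%, the middle third 39%, the third at the uphill end (-9.5 kcal/mol to +39.7 kcal/mol) 51%; this step's class, at -1.5 kcal/mol, is of the last third; for related steps textbooks know this direction, the more downhill the earlier the saddle point, as the Hammond postulate. Eight of ten or more of the steps of this step's class keep within 4 points of its median; allow for as much on a next step of the class; less far the lower that next step's reaction energy.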